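What has to be made and what has to be broken in `C[C:6](=O)[C@@:8]1(C)[CH:5]=[CH:1][C:9](c2ccc(F)cc2)=[CH:3]1>>C[C:6](=O)[C@H:3]1[C:8](C)=[CH:5][CH:1]=[C:9]1c1ccc(F)cc1`? The bond C6-C3 forms and the bond C6-C8 breaks. C6 is the carbonyl carbon of the acetyl group. On the left it is bonded to C8, the ring carbon that also bears the methyl group; on the right it is bonded to C3, the neighbouring ring carbon, which keeps its hydrogen. The five-membered ring has to redraw its double bonds as well: C8-C5 rises to a double bond and C9-C1 rises to a double bond, while C1-C5 drops to a single bond and C3-C9 drops to a single bond. C9 carries the fluorophenyl group on both sides. The step drawn here, read from left to right, is a [1,5]-sigmatropic shift of an acyl group around a cyclopentadiene ring.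

A sceptic wants two things settled here. How high is the barrier to this step? And how firmly is that figure tied to the level that produced it? The saddle point and the minima on both sides were optimised at B3LYP-D3(BJ)/def2-SVP, and every other level in this text is a single point on those geometries. Barriers are counted from the reactant at its lowest located minimum; unless something else is named they are given in electronic energy, in the gas phase, at B3LYP-D3(BJ)/def2-SVP.

The passage of the acetyl group from C8 to C3 costs a 25.1 kcal/mol barrier in electronic energy above the reactant at its lowest located minimum at B3LYP-D3(BJ)/def2-SVP in the gas phase. What happens when the basis set is exchanged? A second basis set brings a 25.5 kcal/mol barrier in electronic energy above the reactant at its lowest located minimum at B3LYP-D3(BJ)/6-31G(d)//B3LYP-D3(BJ)/def2-SVP in the gas phase. With a third, the calculation arrives at a 25.4 kcal/mol barrier in electronic energy above the reactant at its lowest located minimum at B3LYP-D3(BJ)/def2-TZVP//B3LYP-D3(BJ)/def2-SVP in the gas phase.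

And the two ends of the step: how far apart do they lie? Between reactant and product the calculation has a -5.9 kcal/mol reaction energy in electronic energy between the separate, relaxed molecules of the two sides at B3LYP-D3(BJ)/def2-SVP in the gas phase. The second basis set yields a -6.1 kcal/mol reaction energy in electronic energy between the separate, relaxed molecules of the two sides at B3LYP-D3(BJ)/6-31G(d)//B3LYP-D3(BJ)/def2-SVP in the gas phase, and the third yields a -5.6 kcal/mol reaction energy in electronic energy between the separate, relaxed molecules of the two sides at B3LYP-D3(BJ)/def2-TZVP//B3LYP-D3(BJ)/def2-SVP in the gas phase.

What, then, does each change of level do to the barrier itself? Take the basis sets in the same order. In electronic energy in the gas phase, the change from B3LYP-D3(BJ)/def2-SVP to B3LYP-D3(BJ)/6-31G(d)//B3LYP-D3(BJ)/def2-SVP moves the barrier, counted from the reactant at its lowest located minimum, by 0.4 kcal/mol, which counts as about the same. For the third basis set, in electronic energy in the gas phase, the change from B3LYP-D3(BJ)/def2-SVP to B3LYP-D3(BJ)/def2-TZVP//B3LYP-D3(BJ)/def2-SVP moves the barrier, counted from the reactant at its lowest located minimum, by 0.3 kcal/mol, which counts as about the same.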